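At the reactant end of the path, before any bond has started to change, there is one molecule and no partner. In labelled form the reaction is `COC(=O)Oc1cccc[c:7]1[N+:2]#[C-:6]>>COC(=O)Oc1cccc[c:7]1[C:6]#[N:2]`. The step drawn here, read from left to right, is a rearrangement of an isocyanide to a nitrile.

The molecule on the left is built on a benzene ring of six carbon atoms, four of which carry hydrogen. The remaining two ring carbons are neighbours, and each bears a substituent. One of them is C7, which bears the isocyano group through N2. N2 and C6 are joined by a triple bond, with a formal positive charge on N2 and a formal negative charge on C6. C6 is the terminal atom of this group, and N2 is its only bonded neighbour. The ring atom next to C7 on one side bears the methyl carbonate group through an oxygen atom. That oxygen is joined to a carbonyl carbon, which also carries a doubly bonded oxygen and a methoxy group. On its other side, C7 has a ring carbon that bears hydrogen. C7 itself carries no hydrogen, so its three bonded neighbours are N2 and these two ring carbons.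

Two bonds change, and both of them are at C7. C7-C6 forms, a new bond between the ring carbon and the terminal carbon of the group. C7-N2 breaks, and the link between the ring and nitrogen is lost. In the molecule on the right, C7 therefore bears the cyano group through C6, and N2 is now the terminal atom. N2 and C6 are drawn with a triple bond on both sides of the arrow, so these two atoms stay connected to each other while they exchange places relative to the ring. The product is drawn with no formal charges. The methyl carbonate group, the four ring hydrogens and the ring itself are drawn identically on both sides, and the atom count is the same in both structures.

At B3LYP-D3(BJ)/def2-SVP in the gas phase: electronic energies, counted from the minimum at the reactant end of the path; a bond's progress is the share made of its change in Wiberg bond order between the path's two ends. 41.6 kcal/mol up to the saddle point, -20.1 kcal/mol from end to end of the path. At the saddle point C7-C6 measures 1.62 Å (bond order 0.71) and C7-N2 measures 1.78 Å (bond order 0.45). There the two forming and breaking bonds have come 62% of their way on the mean; in its class, 195 steps computed alike, the median is 61% and eight of ten lie between 53% and 62%: this step lies at the upper edge of that span. Beside two other classes computed alike, from the most downhill on, each with its median reaction energy and the median of how far the bonds have come at its saddle points: a 1,3-dipolar cycloaddition of an azomethine imine to an alkyne, 57 steps: -58.7 kcal/mol, 24%; this step's class, 195 steps: -19.3 kcal/mol, 61%; a Cope rearrangement, 509 steps: -2.0 kcal/mol, 49%.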